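What happens to the bonds in this ketone when it gives up carbon monoxide, and how far does the barrier depend on the kind of calculation?

Start with what sits on the reacting atoms in `C[C:5]1=[C:8](c2ccc(C#N)cc2)[CH2:4][C:1](=[O:7])[CH2:3]1>>C[C:5]([C:8](c1ccc(C#N)cc1)=[CH2:4])=[CH2:3].[C-:1]#[O+:7]`: a methyl group on C5, a para-cyanophenyl group on C8, and two hydrogens each on C3 and C4. The step drawn here, read from left to right, is a cheletropic loss of carbon monoxide from a cyclic ketone to a diene.

Now walk round the reactant, `C[C:5]1=[C:8](c2ccc(C#N)cc2)[CH2:4][C:1](=[O:7])[CH2:3]1`. It is a five-membered ring, and going round it you meet C1, C3, C5, C8 and C4, with C4 joined back to C1. C1 is the carbonyl carbon and carries O7 as its one atom outside the ring. Its two ring neighbours are the methylene carbons C3 and C4, one on either side. C5-C8 is the one double bond of the ring, and each of its carbons is linked to C1 through a methylene group: C5 through C3, C8 through C4. The cyano group stands at the para position of the benzene ring on C8.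

Two bonds break in this step, C4-C1 and C3-C1, and these are the two bonds that hold C1 in the ring. C1 and O7 end up as `[C-:1]#[O+:7]`. C1-O7, drawn double in the ketone, is drawn triple there, with a formal negative charge on C1 and a formal positive charge on O7. What remains of the ring opens into the chain `[CH2:3]=[C:5](C)[C:8](=[CH2:4])c1ccc(C#N)cc1`. C4-C8 rises to a double bond, C5-C3 rises to a double bond, and C8-C5 drops to a single bond. C3 and C4 are now terminal methylene ends, C5 still bears the methyl group, and C8 still bears the para-cyanophenyl group.

On geometries from B3LYP-D3(BJ)/def2-SVP throughout: electronic energies in the gas phase, with barriers from the reactant at its lowest located minimum. This step's barrier is 55.8 kcal/mol at B3LYP-D3(BJ)/def2-SVP and 52.2 kcal/mol at B3LYP-D3(BJ)/def2-TZVP: it moves by -3.6 kcal/mol. Over 378 steps of the class, computed alike, that change has a median of -3.5 kcal/mol; its middle eight tenths run from -4.0 kcal/mol to -2.7 kcal/mol: this step lies inside that span. What to allow for on a next step of this class computed alike: 0.8 kcal/mol around the barrier at B3LYP-D3(BJ)/def2-SVP with the class's median added, as in eight of ten or more of these steps. On this step itself 55.8 kcal/mol with the median added gives 52.3 kcal/mol, 0.1 kcal/mol from the 52.2 kcal/mol at B3LYP-D3(BJ)/def2-TZVP: within that allowance.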